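`C[Si](C)(C)O[C@:2]1(C)[CH2:6][CH:4]=[N:7]1>>C[Si](C)(C)O/[C:2](C)=[N:7]/[CH:4]=[CH2:6]`

`C[C@@:2]1(c2ccncc2)[CH2:6][CH:4]=[N:7]1>>C/[C:2](c1ccncc1)=[N:7]\[CH:4]=[CH2:6]`

Taken from left to right as drawn, the one reaction is a four-electron ring opening of a 1-azetine and so is the other.

The trimethylsiloxy member and the 4-pyridyl member differ in one group, the one on C2. In the trimethylsiloxy member that group is bonded through its oxygen; in the 4-pyridyl member it is a pyridine ring bonded through the carbon across from the ring nitrogen. Each left-hand side is a four-membered ring of three carbons and one nitrogen. Going round it, C2 is bonded to C6, C6 to C4, C4 to N7 and N7 back to C2, and the double bond lies between C4 and N7. Each right-hand side is an open chain in which that ring is gone, with a vinyl end, C6 and C4, standing on N7. In both reactions C6-C2 breaks, and it is the one bond that the right-hand side lacks. C6-C4 rises to a double bond, N7-C2 rises to a double bond, and C4-N7 drops to a single bond. The changed group sits directly on an atom whose bonds change: on the left, a ring carbon with four single bonds; on the right, the carbon of the double bond to N7.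

Two reaction energies within 1.0 kcal/mol of each other are too close to call; otherwise the more negative one is named as the lower; structures are not part of the comparison: reactants and products are the gas-phase ones in both media; right-hand side less left-hand side, taken between the reactant and the product, each at its lowest located minimum: that is either member's reaction energy; the reaction energies compared are electronic ones, from the single level B3LYP-D3(BJ)/def2-SVP.

In the gas phase, -19.3 kcal/mol is computed as the reaction energy of the trimethylsiloxy member, -11.7 kcal/mol as that of the 4-pyridyl member: a difference of 7.6 kcal/mol, and the trimethylsiloxy member lies lower.

Taken in a conductor-like polarizable continuum model of toluene, the reaction energy is -19.1 kcal/mol in the trimethylsiloxy member's case and -11.3 kcal/mol in the 4-pyridyl member's; the trimethylsiloxy member's reaction energy is the lower of the two, by 7.8 kcal/mol.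

The difference, the 4-pyridyl member's reaction energy less the trimethylsiloxy member's, is what a formal exchange would cost or give: the 4-pyridyl member's reaction forwards together with the trimethylsiloxy member's backwards.

The shifts from the gas phase to the conductor-like model of toluene are +0.2 kcal/mol (the trimethylsiloxy member) and +0.4 kcal/mol (the 4-pyridyl member); the difference reads +7.6 kcal/mol in the gas phase and +7.8 kcal/mol in the conductor-like model of toluene and so changes by 0.2 kcal/mol.

From 264 reactions of this class 313 pairs were formed and counted: the median sizes are 0.5 kcal/mol for the shift of a reaction energy and 0.2 kcal/mol for the change of a difference; in eight pairs out of ten the change stays at 0.5 kcal/mol or less; for the 232 pairs that can be ranked in the gas phase, the ranking in the conductor-like model of toluene is the same in 225, reversed in none and too close to call in 7; that count includes this pair.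

Given a further pair from this class, take the difference in the conductor-like model of toluene to be its value in the gas phase: within 0.5 kcal/mol of that value eight times out of ten; the lower member stays the lower in 225 of 232 pairs that can be ranked; the 0.2 kcal/mol of a difference compares with 0.5 kcal/mol for a reaction energy on its own: at least double; what is measured is the change of medium, not the error of the continuum model.

In this pair the difference changes by 0.2 kcal/mol, within the rule's 0.5 kcal/mol; the trimethylsiloxy member stays the lower member, in the gas phase and in the conductor-like model of toluene.

How often such an estimate holds was counted on some computed cases of the class; for further cases it may hold less often.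

B3LYP-D3(BJ)/def2-SVP puts the gas-phase reaction energies too low: on the same geometries ωB97M-V/def2-TZVP gives -13.8 kcal/mol for the trimethylsiloxy member and -4.7 kcal/mol for the 4-pyridyl member.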